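`C/[CH:6]=[CH:7]/[CH:3]=[CH:9]/C#N.FC(F)(F)[CH:5]=[O:2]>>C[C@H:6]1[CH:7]=[CH:3][C@@H:9](C#N)[O:2][C@@H:5]1C(F)(F)F`

`C/[CH:6]=[CH:7]/[CH:3]=[CH:9]/Cl.FC(F)(F)[CH:5]=[O:2]>>C[C@H:6]1[CH:7]=[CH:3][C@@H:9](Cl)[O:2][C@@H:5]1C(F)(F)F`

Read from left to right, both reactions drawn here are of one class: each is a hetero-Diels-Alder reaction of a diene with a heterodienophile.

One change separates the two drawings: the group on C9, a cyano group in the cyano member and a chlorine atom in the chloro member. Everything else is shared. Each diene is an open chain with two carbon-carbon double bonds, C6-C7 and C3-C9, joined through C7-C3; C6 carries a methyl group. The partner in both is trifluoroacetaldehyde, whose carbon C5 is double-bonded to O2 and carries a trifluoromethyl group.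

For both reactions, two bonds form: C6-C5 and C9-O2. Nothing is drawn as breaking. C5-O2 drops to a single bond, C6-C7 and C3-C9 each drop to a single bond, and C7-C3 rises to a double bond. Worth keeping straight: the varied group sits directly on a reacting atom, C9, one end of the new bond to O2. Each product is a six-membered ring made of C6, C7, C3, C9, O2 and C5, with one ring oxygen and C7-C3 as the ring's double bond. In it, C9 holds the cyano group or the chlorine atom, C5 the trifluoromethyl group, and C6 the methyl group.

Either member's barrier starts from the separated molecules; the energies in both media rest on the geometries optimised in the gas phase; two barriers that lie 1.0 kcal/mol or less apart count as too close to call; the barriers are told in electronic energy, all of them at B3LYP-D3(BJ)/def2-SVP. The members are compared by their exo transition states, and the endo ones are left out.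

In the gas phase one finds a barrier of 17.9 kcal/mol for the cyano member and of 12.8 kcal/mol for the chloro member; between the two lies a gap of 5.1 kcal/mol, the chloro member being the lower.

In a conductor-like polarizable continuum model of acetonitrile the barrier is 19.5 kcal/mol for the cyano member and 13.4 kcal/mol for the chloro member; the chloro member's is the lower by 6.1 kcal/mol.

From the gas phase to the conductor-like model of acetonitrile the cyano member's barrier moves by +1.6 kcal/mol and the chloro member's by +0.6 kcal/mol; taken as the chloro member's barrier less the cyano member's, the gap is -5.1 kcal/mol in the gas phase and -6.1 kcal/mol in the conductor-like model of acetonitrile, a move of 1.0 kcal/mol.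

With 501 pairs of 513 reactions of this class counted, by size, the median move is 0.9 kcal/mol for a barrier and 0.6 kcal/mol for a gap, and eight gaps of ten move by 1.3 kcal/mol or less; the order that is called in the gas phase, in 350 pairs, stands in the conductor-like model of acetonitrile in 322, is turned round in none and is too close to call in 28; the count holds this pair too.

Turning to a further pair of the class, take the gap in the gas phase as the estimate of the gap in the conductor-like model of acetonitrile, usually to within 1.3 kcal/mol; against a gap's 0.6 kcal/mol, a barrier's own median move is 0.9 kcal/mol: more, but not twice as much; what is counted is how the change of medium carries through a pair, not the error of the continuum model.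

This pair's gap moves by 1.0 kcal/mol, within the 1.3 kcal/mol that eight of ten keep; the order of the two holds, with the chloro member the lower in the gas phase as in the conductor-like model of acetonitrile.

How often such an estimate holds was counted on some computed cases of the class; for further cases it may hold less often.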